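The question: which bonds have to be made and broken in `CC(=O)[C:7]#[N+:5][N-:6]C.c1csc([CH:1]=[O:2])c1>>CC(=O)[C:7]1=[N:5][N:6](C)[C@H:1](c2cccs2)[O:2]1`, and what does the calculation give for this step?

The step drawn here, read from left to right, is a 1,3-dipolar cycloaddition of a nitrile imine to a carbonyl group.

Two bonds have to be made, C7-O2 and N6-C1, and no pair of bonded atoms comes apart. What is given up is bond order: C7-N5 is drawn triple on the left and double on the right, and O2-C1 drops to a single bond. The nitrile imine is an open chain. N6 carries a methyl group and the formal negative charge, N5 carries the formal positive charge, and C7 carries an acetyl group. The carbonyl partner is the aldehyde of thiophene: C1 carries one hydrogen and is attached to the ring carbon next to sulfur, and O2 is the aldehyde oxygen. The product is one neutral molecule containing a five-membered ring of O2, C7, N5, N6 and C1, with a double bond between C7 and N5. The formal charges on N5 and N6 are absent there. C1 is a stereocentre, drawn as one configuration, with hydrogen, the thienyl ring, O2 and N6 as its four substituents.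

Each reaction energy is taken between the separate, relaxed molecules of the two sides; both levels are run on one set of geometries, from B3LYP-D3(BJ)/def2-SVP; all energies are electronic energies in the gas phase.

For this step the calculation gives a reaction energy of -49.9 kcal/mol at M06-2X/def2-TZVP and of -52.8 kcal/mol at ωB97M-V/def2-TZVP; that is a shift of -2.9 kcal/mol.

In this class, with 67 steps counted, the shift has a median of -2.0 kcal/mol, eight of ten from -2.9 kcal/mol to -1.3 kcal/mol; this step, one of those counted, lies at the lower end of that span.

As to a further step of the class, take 2.0 kcal/mol off the value at M06-2X/def2-TZVP, and the result estimates that step's reaction energy at ωB97M-V/def2-TZVP, give or take 0.9 kcal/mol, that span's farthest reach from its median; it is the shift's spread that the margin measures: how near either level comes to the true value is another matter.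

On this step: -49.9 kcal/mol less 2.0 kcal/mol gives -51.9 kcal/mol; at ωB97M-V/def2-TZVP the calculation gives -52.8 kcal/mol, 0.9 kcal/mol away, inside the margin.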